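Before any calculation, only the drawings of this step were open to view: the structures, the bonds that change, and the level and medium that were asked for. No number was open, neither an energy nor a length. The step as drawn is `CC(C)(C)Oc1cccc[c:5]1[C:7](=O)[N:6]=[N+:1]=[N-:2]>>CC(C)(C)Oc1cccc[c:5]1[N:6]=[C:7]=O.[N:1]#[N:2]`.

The step drawn here, read from left to right, is a Curtius rearrangement.

What do the drawings themselves say? On the left, C5 is a carbon of a benzene ring, and the ring carbon next to it carries a tert-butoxy group through its oxygen. C5 also carries C7, a carbonyl carbon, and C7 is bonded to the chain of three nitrogens N6, N1 and N2. On the right, C5 is bonded to N6, N6 is bonded to C7, and C7 keeps its oxygen. N1 and N2 stand apart as dinitrogen. By the drawing, C5-N6 forms, C5-C7 breaks and N6-N1 breaks, and C7-N6 rises to a double bond and N1-N2 to a triple bond.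

How high should the barrier be, judged from these drawings alone? The forecaster pictured C5 moving from C7 onto N6 while the dinitrogen unit departed. It judged the aryl ring to be a good migrating group. The forecaster reasoned that the tert-butoxy group would raise electron density at C5. It reasoned that this should make the migration a little easier. The forecaster concluded that the barrier would be slightly lowered by that group.

What should the saddle point look like? The forecaster expected N6-N1 to be well stretched but unbroken there. It expected C5-N6 to be still long, since the migration should lag behind the loss of nitrogen. The forecaster reasoned that a much extended leaving bond and a partly formed new bond would put the saddle point between reactant and product. It concluded that the position would be central.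

How far apart do the two ends lie, and how high is the climb between them? Energies are given in electronic energy at ωB97M-V/def2-TZVP//B3LYP-D3(BJ)/def2-SVP in the gas phase, unless something else is named, and a barrier is counted from the reactant at its lowest located minimum. For the two ends the calculation gives a -58.9 kcal/mol reaction energy in electronic energy between the separate, relaxed molecules of the two sides at ωB97M-V/def2-TZVP//B3LYP-D3(BJ)/def2-SVP in the gas phase. The climb comes out as a 26.8 kcal/mol barrier in electronic energy above the reactant at its lowest located minimum at ωB97M-V/def2-TZVP//B3LYP-D3(BJ)/def2-SVP in the gas phase. The blind forecast of 27.0 kcal/mol for the barrier in electronic energy above the reactant at its lowest located minimum at ωB97M-V/def2-TZVP//B3LYP-D3(BJ)/def2-SVP in the gas phase came out 0.2 kcal/mol too high, which counts as a hit.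

What kind of path is it? The optimised saddle point has a single imaginary frequency of 570i cm-1. The path has a single stage.

How long are the bonds at that point? The nitrogen chain opens the path with N6-N1 measuring 1.24 Å at the reactant end of the path, and the saddle point has N6-N1 measuring 1.76 Å at the transition state. The forecast of 1.75 Å for N6-N1 came out 0.01 Å too short, which counts as a hit.

Now the bond to the migrating carbon. The path closes with C5-N6 measuring 1.39 Å at the product end of the path, and the saddle point has C5-N6 measuring 2.11 Å at the transition state. The forecast of 1.95 Å for C5-N6 came out 0.16 Å too short.

The remaining drawn bond starts from C5-C7 measuring 1.49 Å at the reactant end of the path and comes to C5-C7 measuring 1.55 Å at the transition state.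

Lengths alone leave the electrons out, so bond orders and charges come next. The charges are IAO charges and the bond orders are of Wiberg's kind, in the IAO basis, at B3LYP-D3(BJ)/def2-SVP. The saddle point has an N6-N1 bond order of 0.52 at the transition state, a C5-N6 bond order of 0.19 and a C5-C7 bond order of 0.82. Beside these stand a C7-N6 bond order of 1.41 and an N1-N2 bond order of 2.85.

What happens to the charges on the inner nitrogens? The calculation has N1 with a charge of 0.36 e at the reactant end of the path and N1 with a charge of 0.15 e at the transition state. For the neighbouring nitrogen it has N6 with a charge of -0.32 e at the reactant end of the path and N6 with a charge of -0.25 e at the transition state.

How far has each bond come, and which of them carries the motion? N6-N1 stands at 64% of its change in bond order. C5-N6 stands at 17% of its change in bond order. C5-C7 stands at 21% of its change in bond order. Along the path C5-N6 lags behind N6-N1. In the motion over the saddle point, of the stretching of the three forming and breaking bonds in the imaginary mode, N6-N1 makes up 70%. Of the stretching of the three forming and breaking bonds in the imaginary mode, C5-N6 makes up 29%. Of the stretching of the three forming and breaking bonds in the imaginary mode, C5-C7 makes up 1%.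

Across the three bonds the calculation reports a synchronicity of 0.55 at the transition state. The three forming and breaking bonds have made 34% of their change in bond order on average at the transition state. As for the position of the saddle point, the blind forecast that the transition state would be central does not hold: the saddle point is early.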